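Start with what is drawn. One partner is `C[C:8](C)=[CH:9]N`: a carbon-carbon double bond in which C8 carries two methyl groups and C9 carries one hydrogen and an amino group. The other partner is `N[CH:4]=[O:1]`: a carbonyl group whose carbon C4 bears a hydrogen and an amino group, with O1 as its oxygen. The product `C[C:8]1(C)[C@H:4](N)[O:1][C@@H:9]1N` is a ring of four atoms, three carbons and one oxygen, with an amino group on each of the two carbons next to the oxygen. To get there, C8-C4 forms and C9-O1 forms. C8-C9 drops to a single bond, and C4-O1 drops to a single bond as well.

What would one expect from these drawings alone? The forecaster reasoned that the amino group on C9 pushes electron density onto C8, so that C8 should be the attacking carbon. It reasoned that C4 should be the site attacked, though only a weak one, since its own amino group was thought to feed into the carbonyl group. The forecaster argued that a symmetric closure of the ring would be out of reach, so C8 should bond to C4 first and O1 should close onto C9 only afterward. The forecaster pictured a charge-separated region between the two events, so the path was expected to have one transition state but two stages. For the height of the climb, the forecaster thought that the poor carbonyl partner, the two methyl groups on C8 and the small ring of the product would count against the reaction, while the push of the amino group on C9 should help. The forecaster judged that the carbon-carbon bond would be roughly midway at the top with the carbon-oxygen bond still long, so the transition state was expected to be central.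

Now to the computed path. For everything below, the level is B3LYP-D3(BJ)/def2-SVP in the gas phase and the energies are given in electronic energy, unless something else is named; a barrier is counted from the complex of the two partners; and the bond orders are of Wiberg's kind, in the IAO basis.

Look at the two gaps that have to close, on the way up the hill: 25% into the stretch of the path in which the bonds change, the electronic energy at B3LYP-D3(BJ)/def2-SVP in the gas phase stands at 37.0 kcal/mol above the complex of the two partners; C8-C4 is 2.07 Å long (bond order 0.23), C9-O1 is 2.36 Å long (0.05).

Where is the top of the hill? On its location, the blind forecast that the transition state would be central holds: judged by how far the bond changes have come, the transition state is central. The calculation finds there a barrier in electronic energy above the complex of the two partners at B3LYP-D3(BJ)/def2-SVP in the gas phase that comes to 49.5 kcal/mol. A second energy on the same geometries shows a barrier in electronic energy above the complex of the two partners at ωB97M-V/def2-TZVP//B3LYP-D3(BJ)/def2-SVP in the gas phase that comes to 47.6 kcal/mol. The blind forecast of 33.0 kcal/mol for the barrier in electronic energy above the complex of the two partners at B3LYP-D3(BJ)/def2-SVP in the gas phase lies 16.5 kcal/mol under the calculated value.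

Next, look at the same two contacts at the product end of the stretch, where the four-membered ring is to be judged: 99% into the stretch of the path in which the bonds change, the electronic energy at B3LYP-D3(BJ)/def2-SVP in the gas phase stands at 20.4 kcal/mol above the complex of the two partners; C8-C4 is 1.56 Å long (bond order 0.92), C9-O1 is 1.59 Å long (0.80).

That leaves the course of the path between these ends. As to the sequence of the two new bonds, the blind forecast that C8-C4 would change before C9-O1 along the path has the numbers leaning its way: they put C8-C4 ahead, though not by enough on every measure for a firm call. Concerning the number of stages, the forecast that the path would run in two stages does not hold: the path has a single stage.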